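Two bonds have to be made in `CN(C)/[CH:5]=[CH:8]/[CH:7]=[CH2:1].FC(F)[CH:6]=[O:4]>>CN(C)[C@@H:5]1[CH:8]=[CH:7][CH2:1][O:4][C@@H:6]1C(F)F`: C5-C6 forms, and C1-O4 forms. The step drawn here, read from left to right, is a hetero-Diels-Alder reaction of a diene with a heterodienophile. C5 carries the dimethylamino group at one end of the four-carbon chain, and C1 is the methylene end. C6 is the aldehyde carbon with the difluoromethyl group on it, and O4 is its oxygen. Nothing has to be broken outright. The change falls on the bonds already in place: C5-C8 drops to a single bond, C7-C1 drops to a single bond, C6-O4 drops to a single bond, and C8-C7 rises to a double bond. The product is `CN(C)[C@@H:5]1[CH:8]=[CH:7][CH2:1][O:4][C@@H:6]1C(F)F`, a six-membered ring through C5, C8, C7, C1, O4 and C6.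

The saddle point and the minima on both sides were optimised at B3LYP-D3(BJ)/def2-SVP, and every other level here is a single point on those structures. At the saddle point the reacting atoms form a ring of six atoms, and the arrangement is endo, with the difluoromethyl group as the reference. How high is the barrier on those structures? What number does each other level put on the same saddle point?

What follows is electronic energy at B3LYP-D3(BJ)/def2-SVP in the gas phase, with each barrier counted from the separated molecules, wherever nothing else is named. The optimised structures carry a barrier of 16.7 kcal/mol at B3LYP-D3(BJ)/def2-SVP in the gas phase, in electronic energy, above the separated molecules. Keeping the same basis set, the calculation gives a barrier of 20.3 kcal/mol at ωB97X-D/def2-SVP//B3LYP-D3(BJ)/def2-SVP in the gas phase, in electronic energy, above the separated molecules. On a different basis set, the same saddle point comes out with a barrier of 19.2 kcal/mol at PBE0-D3(BJ)/def2-TZVP//B3LYP-D3(BJ)/def2-SVP in the gas phase, in electronic energy, above the separated molecules. The remaining level, on that basis set too, yields a barrier of 23.5 kcal/mol at ωB97M-V/def2-TZVP//B3LYP-D3(BJ)/def2-SVP in the gas phase, in electronic energy, above the separated molecules.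

What about the finished ring? The level of the optimisation puts a -24.6 kcal/mol reaction energy at B3LYP-D3(BJ)/def2-SVP in the gas phase, in electronic energy, between the separate, relaxed molecules of the two sides on the step. In the same order of levels, the next entry is a -31.0 kcal/mol reaction energy at ωB97X-D/def2-SVP//B3LYP-D3(BJ)/def2-SVP in the gas phase, in electronic energy, between the separate, relaxed molecules of the two sides. Then comes a -25.7 kcal/mol reaction energy at PBE0-D3(BJ)/def2-TZVP//B3LYP-D3(BJ)/def2-SVP in the gas phase, in electronic energy, between the separate, relaxed molecules of the two sides. The remaining computed value is a -26.0 kcal/mol reaction energy at ωB97M-V/def2-TZVP//B3LYP-D3(BJ)/def2-SVP in the gas phase, in electronic energy, between the separate, relaxed molecules of the two sides.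

Now each level goes beside the one that found the structures, again in the same order. Set against B3LYP-D3(BJ)/def2-SVP, ωB97X-D/def2-SVP//B3LYP-D3(BJ)/def2-SVP raises the barrier, counted from the separated molecules, by 3.6 kcal/mol; both barriers are in electronic energy in the gas phase. Set against B3LYP-D3(BJ)/def2-SVP, PBE0-D3(BJ)/def2-TZVP//B3LYP-D3(BJ)/def2-SVP raises the barrier, counted from the separated molecules, by 2.5 kcal/mol; both barriers are in electronic energy in the gas phase. Set against B3LYP-D3(BJ)/def2-SVP, ωB97M-V/def2-TZVP//B3LYP-D3(BJ)/def2-SVP raises the barrier, counted from the separated molecules, by 6.8 kcal/mol; both barriers are in electronic energy in the gas phase.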